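In `C[C:9]1(C)[O:3][CH:8]=[C:7]1c1cccc(C#N)c1>>C[C:9](C)=[C:7](c1cccc(C#N)c1)[CH:8]=[O:3]`, which bonds among O3, C7, C8 and C9 have to be broken and made, and what molecule stands on each side? As drawn, from left to right, this step is a four-electron ring opening of a 2H-oxete.

O3-C9 breaks, and no new bond joins two atoms that were unbonded in the reactant. O3-C8 rises to a double bond. C7-C9 rises to a double bond. C8-C7 drops to a single bond.

The reactant is a four-membered ring of one oxygen and three carbons, with one carbon-carbon double bond in the ring. In this ring O3 is bonded to C8 and C9, and the double bond joins C8 to C7. C9 bears two methyl groups, C8 bears one hydrogen, and C7 bears a phenyl ring with a cyano group meta to the point of attachment.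

The product is an open-chain unsaturated aldehyde. C8, with its hydrogen, is the aldehyde carbon, and O3 is its carbonyl oxygen. C7 is bonded to the aldehyde carbon and to the cyanophenyl ring, and it is one end of the carbon-carbon double bond. C9, with its two methyl groups, is the other end of that double bond.

The energies are electronic, in the gas phase; a reaction energy is the difference between the reactant and the product, each at its lowest located minimum; both levels are run on one set of geometries, from B3LYP-D3(BJ)/def2-SVP. At B3LYP-D3(BJ)/def2-SVP this step's reaction energy is -18.6 kcal/mol; at ωB97M-V/def2-TZVP it is -16.1 kcal/mol: the reaction energy shifts by +2.5 kcal/mol. For this class (319 counted steps), shifts run from +2.6 kcal/mol to +5.8 kcal/mol in eight cases of ten, with a median of +4.3 kcal/mol; this step is among those counted and lies under that span. For a further step of this class, add 4.3 kcal/mol to its reaction energy at B3LYP-D3(BJ)/def2-SVP to estimate the one at ωB97M-V/def2-TZVP, with a margin of 1.7 kcal/mol (how far that span reaches from its median); such a margin covers the move from one level to the other and says nothing of the error left at the second. Worked on this step, -18.6 kcal/mol plus 4.3 kcal/mol makes -14.3 kcal/mol; the calculation at ωB97M-V/def2-TZVP has -16.1 kcal/mol, 1.8 kcal/mol away, outside the margin.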